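Two bonds have to be made in `C[C:2](C#N)=[N+:5]=[N-:4].CCS(=O)(=O)[C:3]#[N:8]>>CCS(=O)(=O)[C:3]1=[N:8][N:4]=[N:5][C@@:2]1(C)C#N`: C2-C3 and N4-N8. The step drawn here, read from left to right, is a 1,3-dipolar cycloaddition of a diazo compound to a cyano group. The diazo compound `C[C:2](C#N)=[N+:5]=[N-:4]` carries its diazo unit on C2, which also bears a methyl group and a cyano group; N5 holds the formal positive charge and the terminal N4 the formal negative charge. The second molecule, `CCS(=O)(=O)[C:3]#[N:8]`, is a sulfonyl cyanide: C3 is triply bonded to N8 and singly bonded to the sulfur of an ethylsulfonyl group. C2 and N4 are the two ends of the diazo unit, and C3 and N8 are the two atoms of the reacting cyano group. C2-N5 drops to a single bond and C3-N8 drops to a double bond. The new bonds C2-C3 and N4-N8 close a five-membered ring of C2, C3, N8, N4 and N5, and both formal charges are gone. In the product `CCS(=O)(=O)[C:3]1=[N:8][N:4]=[N:5][C@@:2]1(C)C#N`, C2 is a saturated stereocentre bearing the methyl group, the cyano group, N5 and C3. Counted from the separated molecules: electronic energies, gas phase, geometries from B3LYP-D3(BJ)/def2-SVP throughout. This step's barrier reads 14.1 kcal/mol at B3LYP/def2-SVP and 5.1 kcal/mol at B3LYP-D3(BJ)/def2-SVP, a move by -9.0 kcal/mol. Computed alike, 57 steps of its class show a median move of -6.8 kcal/mol; between -8.7 kcal/mol and -5.2 kcal/mol fall eight of ten moves: this step lies under the lower end of that span. The class's median added to the barrier at B3LYP/def2-SVP estimates the barrier at B3LYP-D3(BJ)/def2-SVP for a next step computed alike, 1.9 kcal/mol being the allowance: among the steps counted the allowance covered eight of ten or more. With nothing added this step's barriers at B3LYP/def2-SVP and at B3LYP-D3(BJ)/def2-SVP lie 9.0 kcal/mol apart; after the median is added the sum, 7.3 kcal/mol, stands 2.2 kcal/mol away, outside the allowance. This step does not belong to the 57 steps counted.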